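The ring of `CC(=O)O[c:3]1nc[cH:7][n:1][n:8]1` has six members, three of them nitrogen atoms. An acetoxy group sits on C3, whose neighbours in the ring are N8 and another nitrogen atom. C7 carries a hydrogen atom and stands next to N1, and N1 is bonded to N8, so C3 and C7 are linked on one side through the nitrogen pair N8-N1. On the other side, a nitrogen atom and a ring carbon atom lie between C3 and C7. In `COB(OC)[C:2]#[CH:5]`, a dimethoxyboryl group sits on C2 of the triple bond C2-C5, and C5 carries a hydrogen atom. The step as drawn is `CC(=O)O[c:3]1nc[cH:7][n:1][n:8]1.COB(OC)[C:2]#[CH:5]>>COB(OC)[c:2]1[c:3](OC(C)=O)nc[cH:7][cH:5]1.[N:1]#[N:8]`. Two bonds form, C3-C2 and C7-C5, and two break, C3-N8 and N1-C7. N1 and N8 leave as `N#N`. The ring of `COB(OC)[c:2]1[cH:5][cH:7]cn[c:3]1OC(C)=O` has six members, one of them a nitrogen atom. In it, C2 with the boryl group stands next to C3 with the acetoxy group, and C5 stands next to C7.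

As drawn, from left to right, this step is a Diels-Alder reaction of a triazine or pyridazine with an alkyne in which dinitrogen leaves in the same kinetic step. From the saddle point the path followed at this level leads down to the aromatic ring and dinitrogen and passes the bicyclic adduct's geometry without stopping at a minimum.

Energies and bond orders are needed from here on. What follows is electronic energy at B3LYP-D3(BJ)/def2-SVP in the gas phase, with each barrier counted from the complex of the two partners, wherever nothing else is named. The bond orders are of Wiberg's kind, in the IAO basis. Where does the transition state lie on the way? The transition state is reached at 16% of the stretch of the path in which the bonds change. The four bonds at C3 and C7 are the ones to look at there. 16% of the way along the stretch of the path in which the bonds change, the electronic energy at B3LYP-D3(BJ)/def2-SVP in the gas phase lies 26.5 kcal/mol above the complex of the two partners; C3-C2 measures 2.34 Å (bond order 0.26), C7-C5 measures 1.97 Å (0.46), C3-N8 measures 1.37 Å (1.22), N1-C7 measures 1.39 Å (1.21). The climb amounts to a 26.5 kcal/mol barrier above the complex of the two partners, in electronic energy at B3LYP-D3(BJ)/def2-SVP in the gas phase. Beside it stands a 30.1 kcal/mol barrier above the complex of the two partners, in electronic energy at ωB97M-V/def2-TZVP//B3LYP-D3(BJ)/def2-SVP in the gas phase.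

How far have the four bonds come at the transition state? At the transition state the four forming and breaking bonds stand, on average, at 21% of their change in bond order; under 40% counts as early and over 60% as late, so it is early; the per cent of the stretch measures something else, the place on the way. Which stands further along at that saddle point, C7-C5 or C3-N8? At the transition state, C7-C5 is further along than C3-N8. Do the four bonds change together or one after the other? Along the path C3-C2 changes before C3-N8, and along the path N1-C7 lags behind C7-C5. Along the path N1-C7 and C3-N8 change together. At which point of the stretch does each bond reach the middle of its change? C7-C5 reaches half of its change at 24% of the stretch of the path in which the bonds change, and C3-C2 reaches half of its change at 33% of that stretch. C3-N8 reaches half of its change at 68% of that stretch, and N1-C7 reaches half of its change at 68% of that stretch. The path runs in two stages through a single transition state, with no minimum between them.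

C3 and C7 are again the atoms to look at. 99% of the way along the stretch of the path in which the bonds change, the electronic energy at B3LYP-D3(BJ)/def2-SVP in the gas phase lies 51.2 kcal/mol below the complex of the two partners; C3-C2 measures 1.42 Å (bond order 1.24), C7-C5 measures 1.41 Å (1.37), C3-N8 measures 2.28 Å (0.08), N1-C7 measures 2.34 Å (0.08). The path goes on beyond the point at 99% of that stretch: the energy there is still 37.3 kcal/mol above the minimum at the product end of the path. The calculation gives a -88.5 kcal/mol reaction energy between the minima at the two ends of the path, in electronic energy at B3LYP-D3(BJ)/def2-SVP in the gas phase.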